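How close can someone come to this transition state by reasoning from the structures alone?

A good place to start is what the forecaster had in front of it, and what it lacked. It saw the structures, the bonds that change, the level and the medium. It saw no number of the calculation. So let us read the drawings as it did. Partner A is `CO[C:4](C)=[C:6]=O`, which bears C4 and C6, and partner B is `[O:1]=[CH:8]CC(F)F`, which bears O1 and C8. In partner A, C4 carries a methoxy group and a methyl group, and it is doubly bonded to C6, which is in turn doubly bonded to an oxygen. In partner B, C8 is the aldehyde carbon, doubly bonded to O1, and it carries a difluoroethyl chain. C4-C8 forms and C6-O1 forms. In the same step C4-C6 drops to a single bond, and so does C8-O1. The product holds a four-membered ring.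

Now follow the forecaster's thinking. The forecaster reasoned that O1 would attack the electrophilic carbon C6, and that the nucleophilic C4 would close onto C8. It reasoned that the methoxy group should ease the reaction, and that the difluoroethyl chain should help as well. The forecaster still expected a high barrier. It thought that the aldehyde oxygen would be a weak nucleophile, and that the four-membered ring would cost energy. The forecaster expected the oxygen attack to lead, with C6-O1 close to a full bond and C4-C8 still long. It judged that the transition state would be central overall.

Now we can turn to the calculation, one item at a time, beginning with the shape of the path. The path runs in one stage, through a saddle point with a single imaginary frequency of 224i cm-1. Take the carbon-carbon bond next: the optimised structure has a C4-C8 distance of 2.56 Å at the transition state. The forecast of 2.25 Å for C4-C8 came out 0.31 Å too short. The carbon-oxygen bond stands at a C6-O1 distance of 1.60 Å. The forecast of 1.75 Å for C6-O1 came out 0.15 Å too long, which counts as a hit. For scale, the path ends with a C4-C8 distance of 1.55 Å at the product end of the path and a C6-O1 distance of 1.36 Å.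

Distances are one measure of progress, and bond orders are another. Charges are IAO charges and bond orders are Wiberg bond orders in the IAO basis, at B3LYP-D3(BJ)/def2-SVP. The calculation arrives at a C4-C8 bond order of 0.25 at the transition state and a C6-O1 bond order of 0.61. C4-C8 has covered 27% of the way to its product bond order, and C6-O1 has covered 57% of the way to its product bond order. The two forming bonds have made 42% of their change in bond order on average. On the overall look of the saddle point, the blind forecast that the transition state would be central holds: the saddle point is central.

Which way does charge move between the partners? The gap from the HOMO of partner B to the LUMO of partner A at B3LYP-D3(BJ)/def2-SVP, 6.3 eV, is larger than the gap from the HOMO of partner A to the LUMO of partner B at B3LYP-D3(BJ)/def2-SVP, 4.7 eV. Partner B has given up 0.10 e of charge at the transition state, and partner A has taken up 0.10 e of charge at the transition state.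

That leaves the energies, and here you need the convention. Barriers are counted from the complex of the two partners; unless something else is named they are given in free energy (harmonic, 1 atm), in the gas phase, at ωB97M-V/def2-TZVP//B3LYP-D3(BJ)/def2-SVP. Over the whole step the calculation arrives at a -29.2 kcal/mol reaction energy in free energy (harmonic, 1 atm) between the minima at the two ends of the path at ωB97M-V/def2-TZVP//B3LYP-D3(BJ)/def2-SVP in the gas phase. A continuum medium can be tried as well: going from the gas phase to the SMD (solvation model based on density) continuum model of acetonitrile at B3LYP-D3(BJ)/def2-SVP, in electronic energy, moves the barrier, counted from the separated molecules, by 0.1 kcal/mol, which counts as about the same. Now for the climb itself: on the geometries optimised at B3LYP-D3(BJ)/def2-SVP, the saddle point's and those of the minima on both sides, the barrier in free energy (harmonic, 1 atm) above the complex of the two partners in the gas phase comes to 24.5 kcal/mol at B3LYP-D3(BJ)/def2-SVP, 28.6 kcal/mol at M06-2X/6-311+G(d,p), 22.7 kcal/mol at PBE0-D3(BJ)/def2-TZVP, 29.6 kcal/mol at ωB97X-D/def2-TZVP and 28.7 kcal/mol at ωB97M-V/def2-TZVP. The blind forecast of 27.0 kcal/mol for the barrier in free energy (harmonic, 1 atm) above the complex of the two partners at ωB97M-V/def2-TZVP//B3LYP-D3(BJ)/def2-SVP in the gas phase came out 1.7 kcal/mol too low, which counts as a hit.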